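What happens to the azide end of this molecule when it gives off dinitrogen, and how high is the barrier on the way?

Let us start with the drawing and read it slowly. Here is the step: `CN(C)C(=O)[C@@H:7](C)[C:8](=O)[N:1]=[N+:4]=[N-:9]>>CN(C)C(=O)[C@@H:7](C)[N:1]=[C:8]=O.[N:4]#[N:9]`. Take the left side. C8 is a carbonyl carbon, and it has three neighbours: its oxygen, C7 and N1. N1 begins a chain of three nitrogens, N1, N4 and N9, with a formal plus charge on N4 and a formal minus charge on N9. A carbonyl carrying such a chain is an acyl azide. C7, next door to C8, bears a hydrogen, a methyl group and the carbonyl carbon of a dimethylamide group. The methyl group and the dimethylamide group appear unchanged on the right side of the drawing.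

Now the right side. C7 is bonded to N1 there, and C8 has lost its link to C7. N1 and C8 are joined by a double bond, and C8 keeps its oxygen, which gives an isocyanate on C7. N4 and N9 stand apart as a molecule of dinitrogen, drawn with a triple bond. Let us count the changes. One bond forms, C7-N1. Two bonds break, C7-C8 and N1-N4. C8-N1 rises to a double bond. The link N4-N9, drawn double on the left, is drawn triple on the right. As drawn, from left to right, this step is a Curtius rearrangement.

Three things are open now, and the drawing settles none of them. Where on the path does the transition state lie? How high is it? Do the bonds change together or one after the other? To find out, we follow the path from the reactant end to the product end. Throughout, energies are given in electronic energy at B3LYP-D3(BJ)/def2-SVP in the gas phase, unless something else is named, and a barrier is counted from the minimum at the reactant end of the path. The bond orders are of Wiberg's kind, in the IAO basis and the charges are IAO charges.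

Start with the position. The transition state comes at 24% of the stretch of the path in which the bonds change, and judged by how far the bond changes have come, the transition state is early. Three distances tell you where the atoms stand on that part of the path: the new contact between C7 and N1, the old bond C7-C8, and the old bond N1-N4. In the calculation, 24% into the stretch of the path in which the bonds change, the electronic energy at B3LYP-D3(BJ)/def2-SVP in the gas phase stands at 34.7 kcal/mol above the minimum at the reactant end of the path; C7-N1 is 2.20 Å long (bond order 0.16), C7-C8 is 1.61 Å long (0.76), N1-N4 is 1.79 Å long (0.48). For the height, the climb comes out as a 34.7 kcal/mol barrier in electronic energy above the minimum at the reactant end of the path at B3LYP-D3(BJ)/def2-SVP in the gas phase. The calculation's second figure for that climb is a 27.8 kcal/mol barrier in electronic energy above the minimum at the reactant end of the path at ωB97M-V/def2-TZVP//B3LYP-D3(BJ)/def2-SVP in the gas phase.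

Now take the question of sequence. As for the shape of the change, along the path the bonds change in one stage. Along the path N1-N4 changes before C7-N1. Along the path C7-C8 lags behind N1-N4.

Keep your eye on the two bonds at C7 and on N1-N4 as the path goes on: 51% into the stretch of the path in which the bonds change, the electronic energy at B3LYP-D3(BJ)/def2-SVP in the gas phase stands at 18.7 kcal/mol above the minimum at the reactant end of the path; C7-N1 is 1.97 Å long (bond order 0.47), C7-C8 is 1.81 Å long (0.39), N1-N4 is 2.22 Å long (0.06). The point at 51% of that stretch is not the path's end: its energy stands 66.4 kcal/mol above the minimum at the product end of the path. The step has a reaction energy of -47.7 kcal/mol in electronic energy between the minima at the two ends of the path at B3LYP-D3(BJ)/def2-SVP in the gas phase. With the geometries unchanged, a better level, ωB97M-V/def2-TZVP, gives this step a reaction energy of -55.0 kcal/mol.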